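Which groups sit on the reacting atoms? The reaction, with its atoms labelled, is `CC(=O)[N-:8]/[N+:3](C)=[N:6]/C.C1CC1[CH:2]=[CH2:7]>>CC(=O)[N:8]1[N:3](C)[N:6](C)[CH2:7][C@@H:2]1C1CC1`. As drawn, from left to right, this step is a 1,3-dipolar cycloaddition of an azimine to an alkene.

What does the azimine `C/[N:6]=[N+:3](\C)[N-:8]C(C)=O` carry? Its chain of three nitrogens runs N8, N3, N6. N8 bears an acetyl group and the formal negative charge. N3, the middle atom, bears a methyl group and the formal positive charge, and it is drawn with a double bond to N6, which bears the second methyl group.

And the alkene `[CH2:7]=[CH:2]C1CC1`? C7 is its methylene end, and C2 holds one hydrogen and a cyclopropyl group.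

What stands on the other side? One molecule, `CC(=O)[N:8]1[C@@H:2](C2CC2)[CH2:7][N:6](C)[N:3]1C`, with no formal charges: a five-membered ring of three nitrogens and two carbons. C2 is drawn there as a stereocentre with one configuration.

Which bonds are new, and which are gone? N6-C7 forms and N8-C2 forms, and these two new bonds close the ring. N6-N3 drops to a single bond, and C7-C2 drops to a single bond. No bond breaks.

All energies are electronic energies in the gas phase; each reaction energy is taken between the separate, relaxed molecules of the two sides; both levels are run on one set of geometries, from B3LYP-D3(BJ)/def2-SVP. This step's reaction energy reads -42.4 kcal/mol at B3LYP/def2-SVP and -51.8 kcal/mol at B3LYP-D3(BJ)/def2-SVP: a shift of -9.4 kcal/mol. Within the class, over 232 counted steps, the shift has its median at -9.4 kcal/mol; -10.9 kcal/mol to -7.8 kcal/mol holds eight of ten; among those counted, this step lies inside that span. Given a further step of the class, the estimate of the reaction energy at B3LYP-D3(BJ)/def2-SVP is the value at B3LYP/def2-SVP less 9.4 kcal/mol, give or take 1.6 kcal/mol, as far as that span reaches from the median; it is the shift's spread that the margin measures: how near either level comes to the true value is another matter. On this step -42.4 kcal/mol less 9.4 kcal/mol gives -51.8 kcal/mol, which is the value computed at B3LYP-D3(BJ)/def2-SVP to the tenth.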